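The labelled reaction `COc1ccc([C:2]2=[C:5](C)[C:6](=O)[C:3](=[O:1])[N:9]2C)cc1>>COc1ccc(/[C:2]([C:5](C)=[C:6]=O)=[N:9]\C)cc1.[C-:3]#[O+:1]` gives the groups that sit on and next to the reacting atoms. The step drawn here, read from left to right, is a loss of carbon monoxide from a pyrrole-2,3-dione to an imidoylketene.

The reactant `COc1ccc([C:2]2=[C:5](C)[C:6](=O)[C:3](=[O:1])[N:9]2C)cc1` is a five-membered ring of four carbons and one nitrogen. N9 bears a methyl group and is bonded to C3 and C2. C3 carries O1 as a carbonyl group, and its remaining ring neighbour is C6, a second carbonyl carbon. C6 is bonded to C5, which bears a methyl group and is double-bonded to C2. C2 carries a para-methoxyphenyl group.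

Two bonds break, N9-C3 and C3-C6, and these are the two ring bonds of C3. No new bond joins two atoms that were unbonded in the reactant. C3 departs with O1 as carbon monoxide, `[C-:3]#[O+:1]`, a diatomic molecule drawn with a triple bond between C3 and O1, a formal negative charge on C3 and a formal positive charge on O1. The other product, `C/[N:9]=[C:2](/[C:5](C)=[C:6]=O)c1ccc(OC)cc1`, is an open chain. In it, N9-C2 rises to a double bond, and N9 is left with two neighbours, C2 and its methyl carbon. C5-C2 drops to a single bond. C6-C5 rises to a double bond, and C6, double-bonded also to its own oxygen, forms the end of the ketene unit. C5 is the inner carbon of that unit, and C2 links it to the carbon-nitrogen double bond.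

A reaction energy is the difference between the separate, relaxed molecules of the two sides; both levels are run on one set of geometries, from B3LYP-D3(BJ)/def2-SVP; all energies are electronic energies in the gas phase. At B3LYP-D3(BJ)/def2-SVP this step's reaction energy is 43.8 kcal/mol; at B3LYP-D3(BJ)/def2-TZVP it is 34.6 kcal/mol; the shift is -9.2 kcal/mol. Among the 226 steps counted for this class, the shift has a median of -9.1 kcal/mol, eight of ten from -9.6 kcal/mol to -8.5 kcal/mol; among those counted, this step lies inside that span. As to a further step of the class, the class's rule gives its reaction energy at B3LYP-D3(BJ)/def2-TZVP as the one at B3LYP-D3(BJ)/def2-SVP less 9.1 kcal/mol; the margin is 0.6 kcal/mol (how far the span above reaches from its median); it is the shift's spread that the margin measures: how near either level comes to the true value is another matter. For this step the rule yields 43.8 kcal/mol less 9.1 kcal/mol, that is 34.7 kcal/mol, against 34.6 kcal/mol at B3LYP-D3(BJ)/def2-TZVP, a gap of 0.1 kcal/mol, inside the margin.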